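The forecaster could see the structures, the bonds that change, the level and the medium. It could not see a single number of the calculation. So I start where it started, from the drawing. The step as drawn is `N#CC[C@H:5]1[CH:2]=[CH:3][CH2:1][O:6][S@@:9]1=O>>N#CC/[CH:5]=[CH:2]/[CH:3]=[CH2:1].O=[S:9]=[O:6]`.

As drawn, from left to right, this step is a retro-hetero-Diels-Alder loss of sulfur dioxide from a sultine to a diene.

I read the ring off the reactant. It has six atoms: C5, C2, C3, C1, O6 and S9. C5 carries the cyanomethyl group. C2 and C3 share the double bond of the ring. S9 carries a second oxygen outside the ring, doubly bonded. Two bonds break: C5-S9 and C1-O6. C5-C2 rises to a double bond. C3-C1 rises to a double bond. C2-C3 drops to a single bond. O6-S9 rises to a double bond. That is the whole drawing, and I commit to it.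

Now the forecaster's line of thought. The forecaster reasoned that both breaking bonds were weak by ordinary standards. It thought the carbon-sulfur bond long and soft. It reasoned that this bond should be the more stretched of the two at the transition state. The carbon-oxygen bond was thought to be shorter and stiffer. The forecaster expected it to extend less in absolute terms. The forecaster guessed a length for each of the two bonds on those grounds. The forecaster expected the transition state to sit roughly midway between ring and fragments. The forecaster thought this ring should fragment more easily than a carbocyclic one. It expected the cyanomethyl group to lower the barrier a little. From these thoughts it guessed a figure for the barrier.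

I turn to the calculation. Geometry comes before energy. I begin on the sulfur side of the ring, where the reactant has C5-S9 at 1.93 Å at the reactant end of the path. The optimised structure then shows C5-S9 at 2.34 Å at the transition state. The forecast of 2.45 Å for C5-S9 was 0.11 Å too long, which counts as a hit.

Now the other breaking bond. The ring starts with C1-O6 at 1.45 Å at the reactant end of the path. Next comes C1-O6 at 1.93 Å at the transition state. For this bond, the forecast of 2.05 Å for C1-O6 was 0.12 Å too long, which counts as a hit. But the guess that C1-O6 would extend less than C5-S9 does not hold: it has lengthened more by the transition state.

Lengths alone leave a question open. How far has each bond come? Here by bond order is meant the Wiberg bond order in the IAO basis, by charge the IAO charge, at B3LYP-D3(BJ)/def2-SVP. The breaking bonds stand at a bond order of 0.38 for C5-S9 at the transition state and a bond order of 0.43 for C1-O6. The carbon framework holds a bond order of 1.40 for C5-C2, a bond order of 1.39 for C3-C1 and a bond order of 1.45 for C2-C3. On the sulfur side stands a bond order of 1.12 for O6-S9. I check one charge as well, and I set -0.55 e on O6 at the reactant end of the path beside -0.65 e on O6 at the transition state.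

Do the breaking bonds move as a pair? Along the path C1-O6 and C5-S9 change together, with a synchronicity of 0.99 at the transition state. The path has a single stage. C5-S9 has covered 53% of the way to its product bond order at the transition state, and C1-O6 has covered 54% of the way to its product bond order. On average the two breaking bonds stand at 53% of their change in bond order. As for the position of the saddle point on the path, the blind forecast that the transition state would be central holds: the transition state is central.

Energy remains. The level is ωB97M-V/def2-TZVP//B3LYP-D3(BJ)/def2-SVP in the gas phase and the energies are given in electronic energy, unless something else is named; a barrier is counted from the reactant at its lowest located minimum. I take the two ends of the step to begin with, and the calculation gives a reaction energy of 6.8 kcal/mol in electronic energy between the separate, relaxed molecules of the two sides at ωB97M-V/def2-TZVP//B3LYP-D3(BJ)/def2-SVP in the gas phase. How high is the climb between them? The answer is a barrier of 26.0 kcal/mol in electronic energy above the reactant at its lowest located minimum at ωB97M-V/def2-TZVP//B3LYP-D3(BJ)/def2-SVP in the gas phase. The blind forecast of 23.0 kcal/mol for the barrier in electronic energy above the reactant at its lowest located minimum at ωB97M-V/def2-TZVP//B3LYP-D3(BJ)/def2-SVP in the gas phase was 3.0 kcal/mol too low.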